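What do the drawn structures say before any energy is known? In the diene `[CH2:3]=[CH:1][C:6](=[CH2:2])C(F)(F)F` the trifluoromethyl group sits on C6, an inner carbon of the four-carbon chain, and the ends C2 and C3 are plain methylene groups. In the partner `O=C1[CH:9]=[CH:7]C(=O)O1` the atoms C7 and C9 each carry a carbonyl group of the five-membered anhydride ring. C2-C7 forms and C3-C9 forms, while C1-C6 rises to a double bond and C1-C3, C2-C6 and C7-C9 drop to single bonds. At the transition state the reacting atoms make a ring of six, in the endo shape.

How high should the climb be? The forecaster reasoned that the two carbonyl groups make the anhydride a willing partner for a diene with electrons to give. It thought that the trifluoromethyl group pulls electrons out of the diene and weakens that pairing, so the barrier should exceed that of the unsubstituted diene. For the reaction energy the forecaster argued that two pi bonds are traded for two sigma bonds, which should release much energy. It expected the ring fusion and the pairing to trim that release only slightly.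

An energy needs its convention, and here energies are given in electronic energy at ωB97M-V/def2-TZVP//B3LYP-D3(BJ)/def2-SVP in the gas phase, unless something else is named, and a barrier is counted from the separated molecules. For the saddle point the calculation gives a barrier of 13.7 kcal/mol in electronic energy above the separated molecules at ωB97M-V/def2-TZVP//B3LYP-D3(BJ)/def2-SVP in the gas phase. On the climb: the blind forecast of 17.0 kcal/mol for the barrier in electronic energy above the separated molecules at ωB97M-V/def2-TZVP//B3LYP-D3(BJ)/def2-SVP in the gas phase came out 3.3 kcal/mol too high. The product side comes with a -49.6 kcal/mol reaction energy in electronic energy between the separate, relaxed molecules of the two sides at ωB97M-V/def2-TZVP//B3LYP-D3(BJ)/def2-SVP in the gas phase. The blind forecast of -37.0 kcal/mol for the reaction energy in electronic energy between the separate, relaxed molecules of the two sides at ωB97M-V/def2-TZVP//B3LYP-D3(BJ)/def2-SVP in the gas phase came out 12.6 kcal/mol too high.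

From where else can one count? The two partners form a complex on the way in, and from it the same saddle point has a barrier of 16.9 kcal/mol in electronic energy above the complex of the two partners at ωB97M-V/def2-TZVP//B3LYP-D3(BJ)/def2-SVP in the gas phase. At the level of the geometries, counted from the complex of the two partners the barrier in electronic energy at B3LYP-D3(BJ)/def2-SVP in the gas phase is 5.2 kcal/mol higher than counted from the separated molecules. One caution: in a basis of this size each partner borrows the other's basis functions once the two are close, which lowers the complex and the transition state by a few kcal/mol against the separated molecules (basis-set superposition).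

What do other levels make of the same geometries? Side by side, on the geometries optimised at B3LYP-D3(BJ)/def2-SVP, the saddle point's and those of the minima on both sides, the barrier in electronic energy above the separated molecules in the gas phase comes to 6.4 kcal/mol at B3LYP-D3(BJ)/def2-SVP, 17.0 kcal/mol at B3LYP/6-31G(d), 6.0 kcal/mol at B3LYP-D3(BJ)/6-31G(d), 9.3 kcal/mol at M06-2X/6-31G(d) and 13.7 kcal/mol at ωB97M-V/def2-TZVP. Taking the shifts one at a time, set against B3LYP-D3(BJ)/def2-SVP, B3LYP/6-31G(d)//B3LYP-D3(BJ)/def2-SVP raises the barrier, counted from the separated molecules, by 10.6 kcal/mol, both in electronic energy in the gas phase. With the other basis, set against B3LYP-D3(BJ)/def2-SVP, B3LYP-D3(BJ)/6-31G(d)//B3LYP-D3(BJ)/def2-SVP moves the barrier, counted from the separated molecules, by 0.4 kcal/mol, which counts as about the same, both in electronic energy in the gas phase. Finally, set against B3LYP-D3(BJ)/def2-SVP, M06-2X/6-31G(d)//B3LYP-D3(BJ)/def2-SVP raises the barrier, counted from the separated molecules, by 2.9 kcal/mol, both in electronic energy in the gas phase.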